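`CC[C:3]#[N+:7][N-:2][CH:5]=[CH2:1]`

An ethyl group sits on C3 in the step as drawn, `CC[C:3]#[N+:7][N-:2][CH:5]=[CH2:1]>>CC[C:3]1=[N:7][N:2]=[CH:5][CH2:1]1`. As drawn, from left to right, this step is a 1,5-electrocyclisation of an N-vinyl nitrile imine.

What stands at each reacting atom? C3 carries the ethyl group and is joined to N7 by a triple bond. N7 bears a formal positive charge, and its neighbour N2 a formal negative charge. N2 has no hydrogen and is joined to C5. C5 bears one hydrogen and a double bond to C1, and C1 is a methylene end with two hydrogens. So the reacting atoms make up an open chain of five, C3, N7, N2, C5, C1, and the ethyl group is the one substituent on that chain.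

Which bond is new? C3-C1 forms, joining the carbon that bears the ethyl group to the methylene end. No bond breaks in this step: every other change is a change of order.

Which orders change as drawn? C3-N7, a triple bond in the reactant, is a double bond in the product. N2-C5 rises to a double bond. C5-C1 drops to a single bond. The bond between N2 and N7 is drawn single on both sides.

What is new in the product? It holds a five-membered ring of three carbons and two nitrogens, and no formal charge is left on N7 or N2. C1 keeps its two hydrogens and now stands in the ring as a saturated carbon between C3 and C5.

Gas phase, electronic energies, barriers from the reactant at its lowest located minimum; the geometries come from B3LYP-D3(BJ)/def2-SVP. This step's barrier reads 17.8 kcal/mol at B3LYP-D3(BJ)/def2-SVP and 13.3 kcal/mol at ωB97M-V/def2-TZVP, a move by -4.5 kcal/mol. The class's own record, 99 steps computed alike: a median move of -3.3 kcal/mol, eight of ten from -4.6 kcal/mol to -2.9 kcal/mol: this step lies inside that span. What to allow for on a next step of this class computed alike: 1.3 kcal/mol around the barrier at B3LYP-D3(BJ)/def2-SVP with the class's median added, as in eight of ten or more of these steps. For this step too the sum came within the allowance: 14.5 kcal/mol, 1.2 kcal/mol from its barrier at ωB97M-V/def2-TZVP; with nothing added the two barriers lie 4.5 kcal/mol apart; this step is one of the 99 steps counted.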